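`C[C:5](C)=[S+:9][O-:1].CC(=O)OC[C:6]#[C:8]C`

Student: Where does the transition state lie when this sulfine meets this alkyne?

Tutor: Begin with the ring of five atoms in which the bonds change: C5, S9 and O1 come from the sulfine, C6 and C8 from the alkyne. The reaction as drawn is `C[C:5](C)=[S+:9][O-:1].CC(=O)OC[C:6]#[C:8]C>>CC(=O)OC[C:6]1=[C:8](C)[O:1][S:9][C:5]1(C)C`. The step drawn here, read from left to right, is a 1,3-dipolar cycloaddition of a sulfine (a thiocarbonyl oxide) to an alkyne.

Let us read the molecules atom by atom. In `C[C:5](C)=[S+:9][O-:1]`, C5 carries two methyl groups and is drawn with a double bond to S9. S9 bears the formal plus charge, and O1, bonded to S9, bears the formal minus charge. O1, S9 and C5 make a chain of three atoms whose ends are O1 and C5. In `C[C:8]#[C:6]COC(C)=O`, C6 and C8 are joined by a triple bond, a chain of two atoms. C8 carries a methyl group, and C6 carries a methylene group bonded to the oxygen of the ester group. Joining the ends of the two chains gives the five ring atoms.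

Now read the right-hand side, `CC(=O)OC[C:6]1=[C:8](C)[O:1][S:9][C:5]1(C)C`. Two bonds form, C5-C6 and O1-C8, and they close the ring. C5-S9 drops to a single bond, and C6-C8 is drawn double there. C5 keeps its two methyl groups and is bonded to C6 and S9. C8 keeps its methyl group and holds O1. The formal charges are gone from the drawing, and no bond of the ester group is drawn as changing.

Two conventions hold for what comes next. Energies are given in electronic energy at B3LYP-D3(BJ)/def2-SVP in the gas phase and a barrier is counted from the complex of the two partners, unless something else is named. Charges are IAO charges and bond orders are Wiberg bond orders in the IAO basis.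

Watch C5 and C6, and O1 and C8: once 25% of the stretch of the path in which the bonds change lies behind, the electronic energy at B3LYP-D3(BJ)/def2-SVP in the gas phase has come to 22.7 kcal/mol above the complex of the two partners; C5-C6 measures 2.44 Å (bond order 0.17), O1-C8 measures 2.26 Å (0.17).

Now back to your question: where does the transition state lie? 38% of the stretch of the path in which the bonds change lies before the transition state.

And how high does it stand? The calculation gives a 24.5 kcal/mol barrier above the complex of the two partners, in electronic energy at B3LYP-D3(BJ)/def2-SVP in the gas phase, and beside it stands a 31.0 kcal/mol barrier above the complex of the two partners, in electronic energy at ωB97M-V/def2-TZVP//B3LYP-D3(BJ)/def2-SVP in the gas phase.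

How far have the two forming bonds come at that point? At the transition state the two forming bonds stand, on average, at 30% of their change in bond order; under 40% counts as early and over 60% as late, so it is early; the per cent of the stretch measures something else, the place on the way. The path runs in one stage.

Return to C5 and C6, and to O1 and C8: once 75% of the stretch of the path in which the bonds change lies behind, the electronic energy at B3LYP-D3(BJ)/def2-SVP in the gas phase has come to 2.5 kcal/mol below the complex of the two partners; C5-C6 measures 1.86 Å (bond order 0.81), O1-C8 measures 1.66 Å (0.82).

At 75% of that stretch the path is not yet at its end: the energy there lies 46.6 kcal/mol above the minimum at the product end of the path. The step has a reaction energy that comes to -49.1 kcal/mol between the minima at the two ends of the path, in electronic energy at B3LYP-D3(BJ)/def2-SVP in the gas phase. Oxidised sulfur needs a larger basis than def2-SVP. B3LYP-D3(BJ)/def2-SVP puts this step's reaction energy too low: on the same geometries ωB97M-V/def2-TZVP gives -41.8 kcal/mol.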